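Read the groups off the drawing before anything else, and keep your eye on the labelled atoms: `C=CC[N:4]=[N+:8]=[N-:2].NC(=O)[CH:1]=[CH2:5]>>C=CC[N:4]1[N:8]=[N:2][CH2:5][C@@H:1]1C(N)=O`.

What sits on N4? The allyl group: a methylene carbon, and beyond it a carbon-carbon double bond. N8, the central nitrogen, carries the formal plus charge and nothing else beyond its two nitrogen neighbours. N2, the terminal nitrogen, carries the formal minus charge and has N8 as its one neighbour. And the other molecule? C1 bears one hydrogen and the amide group, whose carbonyl carbon holds an oxygen and an unsubstituted amino nitrogen. C5 is a methylene end with two hydrogens. As drawn, from left to right, this step is a 1,3-dipolar cycloaddition of an azide to an alkene.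

Now take the bonds one at a time. Which new bonds must appear? Two of them: N4-C1 forms and N2-C5 forms. Look at what that pairs up. The nitrogen with the allyl group goes to the carbon with the amide group, and the terminal nitrogen goes to the methylene end.

What becomes of the old bonds? N4-N8 drops to a single bond, and C1-C5 drops to a single bond. Nothing leaves: every atom of both molecules reappears in `C=CCN1N=NC[C@@H]1C(N)=O`.

Now read that product around its ring. Start at N4, go on to N8, N2, C5 and C1, and the new N4-C1 bond closes a five-membered ring. N8 and N2 stand joined by a double bond there, and the formal charges of the azide are gone. N4 now has three neighbours: the methylene carbon of the allyl group, N8 and C1. C1 carries four different groups, and the drawing gives it one configuration. C5 keeps its two hydrogens and stands between C1 and N2.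

What about the groups that take no part? The double bond of the allyl group and the amide group are drawn alike on both sides of the arrow. The allyl group stays on N4, the amide group stays on C1, and these two ring atoms are neighbours.

At the saddle point the reacting atoms N4, N8, N2, C5 and C1 form a ring of five atoms, and the amide carbonyl group there is s-trans to the reacting C1-C5 double bond.

How far a bond has come means the share that it has made of its change in Wiberg bond order between the path's two ends; energies are electronic, at B3LYP-D3(BJ)/def2-SVP, in the gas phase, counted from the complex of the two partners. The step has a barrier of 17.0 kcal/mol and a reaction energy of -20.2 kcal/mol. The saddle point in numbers: N4-C1 2.13 Å (bond order 0.32) and N2-C5 2.11 Å (bond order 0.40). There the two forming bonds have come 37% of their way on the mean; in its class, 434 steps computed alike, the median is 35% and eight of ten lie between 26% and 39%: this step lies inside that span. Of these steps the half with a reaction energy of -21.0 kcal/mol or under has its saddle points at a median of 34%, the other half at 37%: in this class the bonds have come less far at the saddle points of the more downhill steps; this step is of the less downhill half. Its class beside two others computed alike, in the order of their median reaction energies; each gives that median and the median of how far the bonds have come at the saddle points: a 1,3-dipolar cycloaddition of an azimine to an alkyne, 158 steps: -51.5 kcal/mol, 30%; this step's class, 434 steps: -21.0 kcal/mol, 35%; a [2+2] cycloreversion of a beta-lactam to an alkene and an isocyanate, 34 steps: +13.8 kcal/mol, 66%. In this step's class the bonds have come within 9 points of the class's median in eight of ten or more of the steps: so much to allow for on a next step of the class; less far the more downhill that next step is.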